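Can you walk me through this reaction, starting from the drawing?

Gladly, and the drawing is the right place to begin: `CC/[CH:5]=[N+:9](/C)[O-:7].C/[CH:1]=[N:3]/C>>CC[C@@H:5]1[N:9](C)[O:7][N:3](C)[C@H:1]1C`. Before any number, let us see what the structures alone tell us. On the left, `CC/[CH:5]=[N+:9](/C)[O-:7]` has an ethyl group on C5 and a methyl group on N9. C5 is double-bonded to N9, and O7 stands on N9; N9 carries the formal positive charge and O7 the formal negative one. Its partner, `C/[CH:1]=[N:3]/C`, has a methyl group on C1 and another on N3, with C1 double-bonded to N3. C5 and C1 each hold one hydrogen as well.

The product as drawn, `CC[C@H:5]1[C@H:1](C)[N:3](C)[O:7][N:9]1C`, is a five-membered ring. Going round it, C5 is joined to N9, N9 to O7, O7 to N3, N3 to C1 and C1 back to C5. Of these ring atoms, C5, N9 and O7 come from the left partner, and C1 and N3 from the right. The ethyl group stays on C5, and the methyl groups stay on C1, N3 and N9. Comparing the two sides, two bonds form: C5-C1 and O7-N3. C5-N9 drops to a single bond, and C1-N3 drops to a single bond. Keep these labels in view; everything along the path is told by them.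

As drawn, from left to right, this step is a 1,3-dipolar cycloaddition of a nitrone to an imine. This way round is one of two ways in which these two partners could add; calculation alone does not settle which way such partners take in an experiment.

A word on what we will quote: what follows is electronic energy at B3LYP-D3(BJ)/def2-SVP in the gas phase, with each barrier counted from the complex of the two partners, wherever nothing else is named. Bond orders are Wiberg bond orders in the IAO basis. The path runs in one stage.

Look now at the pairs that will bond, C5 with C1 and O7 with N3. The point at 3% of the stretch of the path in which the bonds change has an electronic energy at B3LYP-D3(BJ)/def2-SVP in the gas phase of 12.7 kcal/mol above the complex of the two partners, with 2.57 Å for C5-C1 (bond order 0.06), 2.56 Å for O7-N3 (0.04).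

Where does the transition state lie? The transition state comes at 52% of the stretch of the path in which the bonds change. Its shape is endo: the methyl group on C1 points to the side of N9.

How high does it stand? The calculation gives a barrier of 29.8 kcal/mol at B3LYP-D3(BJ)/def2-SVP in the gas phase, in electronic energy, above the complex of the two partners. Beside it stands a barrier of 33.3 kcal/mol at ωB97M-V/def2-TZVP//B3LYP-D3(BJ)/def2-SVP in the gas phase, in electronic energy, above the complex of the two partners.

Is this transition state early, central or late? Early or late is judged here by the bond orders: on average the two forming bonds have come 48% of their way at the transition state (early under 40%, late over 60%), which makes it central; the place on the way, in per cent of the stretch, is a second measure.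

Now look again at the same two pairs, C5 with C1 and O7 with N3. The point at 76% of the stretch of the path in which the bonds change has an electronic energy at B3LYP-D3(BJ)/def2-SVP in the gas phase of 24.6 kcal/mol above the complex of the two partners, with 1.64 Å for C5-C1 (bond order 0.85), 1.91 Å for O7-N3 (0.59). At 76% of that stretch the path is not yet at its end: the energy there lies 11.4 kcal/mol above the minimum at the product end of the path. The full path carries a 13.2 kcal/mol reaction energy at B3LYP-D3(BJ)/def2-SVP in the gas phase, in electronic energy, between the minima at the two ends of the path.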